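`n1c(N)nc(c2nc(c[n:5]c12)C#Cc1ccccc1)O.c1(ccc([CH2:6][Br:7])cc1)F`

The question: what changes at C6 in the step `n1c(N)nc(c2nc(c[n:5]c12)C#Cc1ccccc1)O.c1(ccc([CH2:6][Br:7])cc1)F>>n1c(c2nc(c[n+:5]([CH2:6]c3ccc(cc3)F)c2nc1N)C#Cc1ccccc1)O.[Br-:7]`, and what does that change cost?

How far from C6 do N5 and Br7 stand at the transition state, and how high does the barrier lie?

The change drawn is an SN2 attack on an alkyl halide by the ring nitrogen of a pyridine-type ring.

The drawn structures fix what has to change. N5 is a ring nitrogen of the substrate, bonded to two ring carbons and uncharged as drawn. One of these carbons bears a hydrogen and the other is a ring-fusion atom. The phenylethynyl group stands on the same six-membered ring as N5, on the carbon beyond that hydrogen-bearing neighbour. The amino and hydroxy groups stand on the other ring. C6 is the methylene carbon of the fluorobenzyl bromide, bonded to the fluorophenyl ring and to Br7. Across the step, N5-C6 forms and C6-Br7 breaks. In the product N5 carries a positive charge, and Br7 is a bromide ion.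

How long are the two bonds at the saddle point, what are their bond orders, and which partner gives up charge? In what comes next, bond orders (Wiberg) and charges are those of GFN2-xTB.

The optimised reactant has C6-Br7 at 1.96 Å at the path's start. The saddle point shows 1.87 Å for N5-C6 and 2.69 Å for C6-Br7 at the saddle. Its two bonds carry an N5-C6 bond order of 0.52 and a C6-Br7 bond order of 0.25. The product has N5-C6 at 1.49 Å at the path's end.

As for the charge, the substrate has given up charge at the saddle point, and the fluorobenzyl bromide has taken up charge at the transition state.

That leaves the height of the barrier.

The source of energies and structures is a neural network potential named OrbMol v2.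

Energies are gas-phase free energy (low modes after Grimme, 298 K, 1 atm), measured from the separated molecules, where nothing else is named.

For the step as drawn, the computation returns a 41.0 kcal/mol barrier. One initial conformer lies behind the barrier. The potential was built to copy ωB97M-V with def2-TZVPD.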